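A: Which bonds form and which break in this step?

B: The step runs from a cobalt hydride to a cobalt alkyl: `[CoH:4]<-1(<-[CH:1](=[CH2:5]1)CCOC(c1c(c2c(nc1C)n(nc2)CCCCC)N)=O)(<-[C-]#[O+])(<-[C-:2]#[O+])<-[C-]#[O+]>>[Co:4]([C@H:1]([CH3:5])CCOC(=O)c1c(C)nc2n(ncc2c1N)CCCCC)(<-[C-]#[O+])(<-[C-:2]#[O+])<-[C-]#[O+]`. C5-H4 forms, and Co4-H4 and Co4-C5 pass into an agostic contact.

A: What sits on the metal?

B: The ligands on Co4 at the start include three carbon monoxide ligands. Co4 also carries H4 and the alkene C1-C5, whose terminal carbon is C5. C1 bears a tether that ends in an ester on a pyridine ring fused to a pyrazole, and that ring system carries an amino, a methyl and a pentyl group. An arrow in the drawing marks a ligand atom that lends electrons to the metal, and neighbouring carbons with arrows are held side-on as one unit. At the start the alkene is already lined up with the bond from Co4 to H4. At the start C2 stands opposite H4 on Co4, and at the end it stands beside H4.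

A: What kind of step is this, and what does the end form look like?

B: As drawn, the step is an insertion of an alkene into a cobalt-hydrogen bond that gives the branched alkyl. At the end C1 bears Co4, the new methyl group C5 and the tether. At the end H4 and C5 are held by Co4 in an agostic contact, which the drawing leaves out.

A: How was the path computed?

B: Both energies and geometries rest on OrbMol v2 (a neural network potential); OrbMol v2 aims to copy ωB97M-V/def2-TZVPD, and a small network trained at this level on similar steps corrected geometries and energies alike. The complex was taken as a singlet at all three points. One arrangement of the ligands was computed. No other reactive group of the molecule was tried.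

A: And what did the forecast say?

B: The forecaster saw the drawing, the kind of step, the method and a note on the starting form, but no number. The forecaster reasoned that H4 lay across the metal from the carbonyl C2, a strong acceptor that weakened the bond from cobalt to hydrogen, and that the hydrogen was already aligned with the bound alkene, leaving little reorganisation to do. It pictured the hydride-like H4 sliding onto the terminal carbon C5 while C1 stayed on the metal and tightened into a sigma bond, and it judged such migrations on electron-poor carbonyl cobalt fragments to be very easy, with a low barrier to follow. The forecaster also reasoned that cobalt on the substituted carbon C1 added some strain with the tether and that a secondary alkyl held the metal more weakly than a primary one, which pushed the barrier up a little. It treated the long chain with the ester and the fused heteroaromatic ring as remote, acting mainly as a simple alkyl substituent with a small electronic effect. It judged the metal formally unsaturated at the end, as the donation from the alkene gave way to a sigma bond, yet it expected agostic support from the new methyl group or a chain hydrogen and counted the gain of a strong carbon-hydrogen bond, which made the step mildly downhill. For the saddle point it expected a three-centred arrangement with the cobalt-hydrogen bond stretched only a little and the forming carbon-hydrogen bond still long, an early saddle in a mildly exothermic step.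

A: What did the calculation find for the energies?

B: Counting starts at the first minimum, in gas-phase electronic energy. The path crosses a saddle point 2.0 kcal/mol above the start. The path began from a single initial conformer. On the barrier the forecaster offered 6.0 kcal/mol, which is 4.0 kcal/mol too high. Counted from the start, the final form is 6.6 kcal/mol lower. The guess of -5.0 kcal/mol for the end minus the start came out 1.6 kcal/mol too high. From the end form the path has a barrier that comes to 8.6 kcal/mol for the way back. One barrier of the step, forward or back, is near the error of the method. Electronic energies include no zero-point energy, and a hydrogen moves in this step.

A: And the lengths around the moving hydrogen?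

B: Co4-H4 moves from 1.48 Å at the start to 1.50 Å in the transition state and to 1.74 Å at the end. The guess for Co4-H4 at the saddle, 1.53 Å, was 0.03 Å too long. C5-H4 is 1.65 Å at the saddle point and 1.17 Å at the end. For C5-H4 in the transition state the forecast came to 1.70 Å, 0.05 Å too long.

A: What about the carbons and the angles?

B: At the start Co4-C5 is 2.20 Å, at the saddle point 2.13 Å, at the end 2.20 Å. At the start C1-C5 is 1.36 Å, at the saddle point 1.40 Å, at the end 1.50 Å. Co4-C1 is 2.08 Å at the saddle point and 1.97 Å at the end. Co4-C2 is 1.80 Å at the start, 1.78 Å in the transition state and 1.78 Å at the end. The angle C1-Co4-H4 measures 89° in the transition state, and the angle Co4-H4-C5 measures 85° in the transition structure. Which carbon ends on cobalt was set by the drawing and not found by the calculation.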